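What does "the barrier" mean for the step `c1csc([C:1]#[N+:6][O-:8])c1.C[C:9](C)=[CH:5]F>>C[C:9]1(C)[O:8][N:6]=[C:1](c2cccs2)[C@H:5]1F`, and how high is it?

Two bonds have to form, C1-C5 and O8-C9. C5-C9 drops to a single bond. C1-N6 is drawn triple in the nitrile oxide and double in the product. C1 carries the thiophene ring, C5 carries the fluorine and C9 carries two methyl groups. The new ring of the product has five atoms: C1, C5, C9, O8 and N6. As drawn, from left to right, this step is a 1,3-dipolar cycloaddition of a nitrile oxide to an alkene. At the transition state, the reacting atoms form a ring of five atoms.

How high does this saddle point stand, and how does its number move from one kind of energy to the next? The level is ωB97M-V/def2-TZVP//B3LYP-D3(BJ)/def2-SVP in the gas phase, the energies are given in electronic energy and a barrier is counted from the separated molecules, unless something else is named. The calculation gives a 15.0 kcal/mol barrier above the separated molecules, in electronic energy at ωB97M-V/def2-TZVP//B3LYP-D3(BJ)/def2-SVP in the gas phase.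

Zero-point energy is the next term to bring in, and the saddle point then carries a 15.5 kcal/mol barrier above the separated molecules, in electronic energy with zero-point energy at ωB97M-V/def2-TZVP//B3LYP-D3(BJ)/def2-SVP in the gas phase. At B3LYP-D3(BJ)/def2-SVP in the gas phase, electronic energy with zero-point energy in place of electronic energy moves the barrier, counted from the separated molecules, by 0.5 kcal/mol: the two values count as about the same.

Next comes a 15.2 kcal/mol barrier above the separated molecules, in enthalpy at ωB97M-V/def2-TZVP//B3LYP-D3(BJ)/def2-SVP in the gas phase. At B3LYP-D3(BJ)/def2-SVP in the gas phase, enthalpy in place of electronic energy moves the barrier, counted from the separated molecules, by 0.2 kcal/mol: the two values count as about the same.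

The free energy of activation is the free energy of the saddle point minus that of the reactants in their standard state, the quantity that transition state theory places in the exponent of the rate constant. For this step, the computed value is a 28.2 kcal/mol barrier above the separated molecules, in free energy (harmonic, 1 atm) at ωB97M-V/def2-TZVP//B3LYP-D3(BJ)/def2-SVP in the gas phase. At B3LYP-D3(BJ)/def2-SVP in the gas phase, free energy (harmonic, 1 atm) in place of electronic energy raises the barrier, counted from the separated molecules, by 13.2 kcal/mol.

What does the treatment of the low modes do? The step then has a 28.9 kcal/mol barrier above the separated molecules, in free energy (low modes after Grimme, 1 atm) at ωB97M-V/def2-TZVP//B3LYP-D3(BJ)/def2-SVP in the gas phase. At B3LYP-D3(BJ)/def2-SVP in the gas phase, free energy (low modes after Grimme, 1 atm) in place of electronic energy raises the barrier, counted from the separated molecules, by 13.9 kcal/mol.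

The standard state is the remaining setting. With the harmonic treatment, the saddle point carries a 26.3 kcal/mol barrier above the separated molecules, in free energy (harmonic, 1 M) at ωB97M-V/def2-TZVP//B3LYP-D3(BJ)/def2-SVP in the gas phase. At B3LYP-D3(BJ)/def2-SVP in the gas phase, free energy (harmonic, 1 M) in place of electronic energy raises the barrier, counted from the separated molecules, by 11.3 kcal/mol. With the Grimme treatment, the same saddle point carries a 27.0 kcal/mol barrier above the separated molecules, in free energy (low modes after Grimme, 1 M) at ωB97M-V/def2-TZVP//B3LYP-D3(BJ)/def2-SVP in the gas phase. At B3LYP-D3(BJ)/def2-SVP in the gas phase, free energy (low modes after Grimme, 1 M) in place of electronic energy raises the barrier, counted from the separated molecules, by 12.0 kcal/mol.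

Where does the step lead? The path has a reaction energy of -35.9 kcal/mol between the minima at the two ends of the path, in electronic energy at B3LYP-D3(BJ)/def2-SVP in the gas phase. It also has a reaction energy of -46.5 kcal/mol between the minima at the two ends of the path, in electronic energy at ωB97M-V/def2-TZVP//B3LYP-D3(BJ)/def2-SVP in the gas phase.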